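We begin with the ring of reacting atoms, and we write the whole step on the board to read it off: `C/[CH:7]=[CH:9]/[CH:6]=[CH:5]/Cl.Fc1cccc([CH:1]=[O:8])c1>>C[C@@H:7]1[CH:9]=[CH:6][C@H:5](Cl)[O:8][C@@H:1]1c1cccc(F)c1`. At the saddle point these atoms form a ring of six: C7, C9, C6, C5, O8 and C1. The transition state is endo.

The step drawn here, read from left to right, is a hetero-Diels-Alder reaction of a diene with a heterodienophile.

Let us walk round the ring. One molecule on the left is a chain that runs from the methyl group through C7, C9, C6 and C5 to the chlorine, with double bonds at C7-C9 and C6-C5. The other has C1 bearing the fluorinated benzene ring and doubly bonded to O8. C7 and C5 are the two ends of the diene, and C1 and O8 are the two ends of the carbon-oxygen double bond. Two bonds form, C7-C1 and C5-O8. C7-C9, C6-C5 and C1-O8 each drop to a single bond, and C9-C6 rises to a double bond.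

The saddle point and the minima on both sides are optimised at B3LYP-D3(BJ)/def2-SVP in the gas phase, and we put every other level on those structures as a single point. How high is the barrier at the level of the geometry? How far does the number differ at the other levels? Let us fix our convention: what follows is electronic energy at B3LYP-D3(BJ)/def2-SVP in the gas phase, with each barrier counted from the separated molecules, wherever nothing else is named.

We take up the level that shares its functional with the geometry's own and has another basis set. In electronic energy in the gas phase, the change from B3LYP-D3(BJ)/def2-SVP to B3LYP-D3(BJ)/6-31G(d)//B3LYP-D3(BJ)/def2-SVP moves the barrier, counted from the separated molecules, by 0.2 kcal/mol: the two values count as about the same. Now a level that differs in both functional and basis set. In electronic energy in the gas phase, the change from B3LYP-D3(BJ)/def2-SVP to M06-2X/6-311+G(d,p)//B3LYP-D3(BJ)/def2-SVP raises the barrier, counted from the separated molecules, by 2.4 kcal/mol. Another level with a functional and a basis set of its own comes next. In electronic energy in the gas phase, the change from B3LYP-D3(BJ)/def2-SVP to ωB97X-D/def2-TZVP//B3LYP-D3(BJ)/def2-SVP raises the barrier, counted from the separated molecules, by 6.6 kcal/mol.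

What values do the barriers themselves take, in the same order of levels? With the saddle point and the minima on both sides kept as optimised at B3LYP-D3(BJ)/def2-SVP, the barrier in electronic energy above the separated molecules in the gas phase comes to 19.6 kcal/mol at B3LYP-D3(BJ)/def2-SVP, 19.8 kcal/mol at B3LYP-D3(BJ)/6-31G(d), 22.0 kcal/mol at M06-2X/6-311+G(d,p) and 26.2 kcal/mol at ωB97X-D/def2-TZVP.

Now we turn to the two ends of the path, with the reactants on one side and the new ring on the other. The step as a whole comes with a -21.8 kcal/mol reaction energy at B3LYP-D3(BJ)/def2-SVP in the gas phase, in electronic energy, between the separate, relaxed molecules of the two sides. Next on the board stands a -20.7 kcal/mol reaction energy at B3LYP-D3(BJ)/6-31G(d)//B3LYP-D3(BJ)/def2-SVP in the gas phase, in electronic energy, between the separate, relaxed molecules of the two sides. Then comes a -24.3 kcal/mol reaction energy at M06-2X/6-311+G(d,p)//B3LYP-D3(BJ)/def2-SVP in the gas phase, in electronic energy, between the separate, relaxed molecules of the two sides. The final entry is a -20.0 kcal/mol reaction energy at ωB97X-D/def2-TZVP//B3LYP-D3(BJ)/def2-SVP in the gas phase, in electronic energy, between the separate, relaxed molecules of the two sides.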